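Two neighbouring carbons carry the action in `C[N:6](O)[C@@:5](C)(O)[C@@H:4](C)[OH:1]>>C[N:6](O)[C@@H:4](C)[C:5](C)(O)[OH:1]`: C4 has a hydrogen, a methyl group and the hydroxyl oxygen O1, and C5 has a methyl group, a second hydroxyl group and the nitrogen N6. A carbon-nitrogen bond forms, a carbon-oxygen bond forms, a carbon-nitrogen bond breaks and a carbon-oxygen bond breaks: this pattern the step shares with the other members of its class, steps that start from one molecule, all from two public data sets, all recomputed at one level. The sorting looks at the changing bonds and at which of them share an atom, at nothing beyond in the molecule; the members hold up to 9 non-hydrogen atoms. N6 carries a methyl group and a hydroxyl group of its own besides its bond to C5, so C5 holds an oxygen and a nitrogen on one carbon, while C4 holds a single oxygen. The molecule has one nitrogen and three oxygens: the hydroxyl on N6, the hydroxyl on C5 and O1 itself. Oxygen O1 and nitrogen N6 trade places between the two carbons: C4-O1 breaks and C4-N6 forms at one carbon, C5-N6 breaks and C5-O1 forms at the other. At the saddle point, C4, C5, O1 and N6 make up a ring of four atoms. The product has the nitrogen with its two groups on C4 and a pair of hydroxyl groups on C5, which is drawn as a stereocentre only in the reactant. In this class one molecule passes through the saddle point; its barriers here are measured from the minimum at the reactant end of the path, at B3LYP-D3(BJ)/def2-SVP, gas phase, on that level's own geometries and harmonic frequencies. The zero-point energy is the vibrational energy left at absolute zero; the saddle point's share less the starting point's is added to the electronic barrier. This step's barrier: 79.8 kcal/mol in electronic energy, 76.0 kcal/mol with zero-point energy; the correction is -3.8 kcal/mol. The class is counted over 104 steps: their median correction is -4.0 kcal/mol, and four in five of them fall between -4.6 kcal/mol and -2.8 kcal/mol; the step told here lies inside that range. An estimate for a further step of the class: its electronic barrier with 4.0 kcal/mol taken off, give or take 1.2 kcal/mol; at least four counted steps in five bear that out. The rule's answer for this step is 75.8 kcal/mol, the calculated barrier 76.0 kcal/mol; they part by 0.2 kcal/mol: inside the margin.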